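What does this ring give up, which bonds change, and what does each reacting atom carry at the end?

Read the groups off the structures first: `C[C@@H:3]1[CH:8]=[C:7](c2cccc(C#N)c2)[CH2:9][N:6]=[N:5]1>>C/[CH:3]=[CH:8]\[C:7](c1cccc(C#N)c1)=[CH2:9].[N:6]#[N:5]`.

The step drawn here, read from left to right, is a retro-Diels-Alder loss of dinitrogen from a 3,6-dihydropyridazine to a diene.

The ring of the reactant holds six atoms: C3, C8, C7, C9, N6 and N5. C3 carries a methyl group and one hydrogen, is drawn as a stereocentre, and is bonded to N5 and C8. C8 carries one hydrogen and stands in a double bond to C7. C7 carries no hydrogen; its substituent is a phenyl ring with a cyano group meta to the point of attachment. C9 is a methylene carbon between C7 and N6. N5 and N6 carry no substituents and are joined to each other by a double bond. The two nitrogens therefore have different carbon neighbours: N5 is bonded to the methyl-bearing C3, and N6 to the methylene carbon C9.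

Now the changes. Two bonds break: C3-N5 and C9-N6. The other changes all lie in bonds already drawn. C3-C8 rises to a double bond, C7-C9 rises to a double bond, C8-C7 drops to a single bond, and N6-N5 rises to a triple bond. The phenyl ring and its cyano group take part in none of these changes.

What leaves is dinitrogen, `N#N`. What remains is the open-chain diene `[CH2:9]=[C:7](/[CH:8]=[CH:3]\C)c1cccc(C#N)c1`, in which the stereocentre is gone: C3 bears its methyl group and hydrogen on the new double bond to C8, drawn with the methyl group and C7 cis, and C9 is now a terminal methylene on C7.

B3LYP-D3(BJ)/def2-SVP, gas phase, for energies, geometries and harmonic frequencies alike; in this class one molecule passes through the saddle point, and both barriers count from the reactant at its lowest located minimum. Added here is the change in zero-point energy, the energy that a molecule's vibrations keep even at absolute zero. This reaction's barrier: 13.6 kcal/mol in electronic energy, 11.8 kcal/mol with zero-point energy; the correction is -1.8 kcal/mol. In the 337 reactions counted for this class the median correction is -1.8 kcal/mol, four in five from -2.0 kcal/mol to -1.6 kcal/mol. What to try on a further reaction of the class: take off 1.8 kcal/mol, allow a margin of 0.2 kcal/mol; at least four cases in five stayed inside that. 13.6 kcal/mol less 1.8 kcal/mol leaves 11.8 kcal/mol; computed: 11.8 kcal/mol; the gap, 0.0 kcal/mol, lies inside the margin.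

How often such an estimate holds was counted on some computed cases of the class; for further cases it may hold less often.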